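At the reactant end of the path stands `NC(=O)C1C[CH:9]1[NH:1][C-:7]=[NH2+]`, with every bond still as drawn. A three-membered carbon ring carries two substituents on neighbouring ring carbons. One is a primary carboxamide group, which appears unchanged on both sides of the equation. The other, on the ring carbon C9, is the nitrogen N1, which bears one hydrogen and is bonded in turn to C7. As drawn, C7 has a formal negative charge and only two neighbours: N1 on one side, and on the other a doubly bonded nitrogen that carries two hydrogens and the formal positive charge.

The product is `[H]/[N:1]=[C:7](\N)[CH:9]1CC1C(N)=O`. Here C9 is attached directly to C7, and N1, still bonded to C7 and still bearing its hydrogen, is now the imine nitrogen of an amidine group, while the formerly charged nitrogen is drawn as a plain amino group. The whole reaction is `NC(=O)C1C[CH:9]1[NH:1][C-:7]=[NH2+]>>[H]/[N:1]=[C:7](\N)[CH:9]1CC1C(N)=O`. Reading the two structures against each other, C9-C7 forms and C9-N1 breaks. The ring carbon thus migrates from N1 to the adjacent atom C7, and the reacting atoms C9, N1 and C7 make up a ring of three atoms at the transition state. The carbon ring of the substrate and its carboxamide group take no part in the list of changing bonds.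

Several things remain open once the structures have been read. How high is the barrier for this shift? Where on the path does the transition state lie? In how many stages do the bonds change? And what do the distances from C9 to its old and new partners look like on the way?

Two conventions are needed to follow the path: the bond orders are of Wiberg's kind, in the IAO basis, and barriers are counted from the minimum at the reactant end of the path; unless something else is named they are given in electronic energy, in the gas phase, at B3LYP-D3(BJ)/def2-SVP.

The place to look is the migrating carbon C9 and its two contacts. In the calculation, at 52% of the stretch of the path in which the bonds change the electronic energy at B3LYP-D3(BJ)/def2-SVP in the gas phase is 63.7 kcal/mol above the minimum at the reactant end of the path, with C9-C7 at 1.81 Å (bond order 0.45), C9-N1 at 1.73 Å (0.60). The location of the saddle point is the next matter, and the transition state lies at 56% of the stretch of the path in which the bonds change. Judged by how far the bond changes have come, the transition state is central. On the course of the two bond changes, the calculation finds that C9-C7 is half changed at 55% of the stretch of the path in which the bonds change, and that C9-N1 is half changed at 57% of that stretch. Along the path the bonds change in one stage.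

The height of the saddle point can now be given. The path's own value is a barrier of 64.2 kcal/mol in electronic energy above the minimum at the reactant end of the path at B3LYP-D3(BJ)/def2-SVP in the gas phase. A single-point evaluation on the same geometries yields a barrier of 63.4 kcal/mol in electronic energy above the minimum at the reactant end of the path at ωB97M-V/def2-TZVP//B3LYP-D3(BJ)/def2-SVP in the gas phase.

What remains is the product side of the path, where the matter of interest is again C9, its contact to C7 and its distance from N1. Close to the end of the stretch, at 98% of the stretch of the path in which the bonds change the electronic energy at B3LYP-D3(BJ)/def2-SVP in the gas phase is 20.0 kcal/mol above the minimum at the reactant end of the path, with C9-C7 at 1.56 Å (bond order 0.93), C9-N1 at 2.06 Å (0.06).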